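`FC(F)(F)[C:5]([CH:8]=[CH2:4])=[CH2:6].O=C[C:9](Br)=[CH2:3]`

Which quantity changes from member to member along with the barrier when the group on C5 of the diene is varied across ten ring closures with the aldehyde `[CH2:3]=[C:9](Br)C=O`?

The bonds change in a ring of six atoms, which runs C4, C8, C5, C6, C9, C3 and back to C4. Two bonds form in that ring, C4-C3 and C6-C9. The other four ring bonds stay in place and change their order: C8-C5 rises to a double bond, while C4-C8, C5-C6 and C3-C9 each drop to a single bond. The trifluoromethyl member shows all of this as drawn: `FC(F)(F)[C:5]([CH:8]=[CH2:4])=[CH2:6].O=C[C:9](Br)=[CH2:3]>>O=C[C@:9]1(Br)[CH2:6][C:5](C(F)(F)F)=[CH:8][CH2:4][CH2:3]1`. The same labels serve for all ten members, and in each one the reacting atoms form a ring of six atoms.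

The aldehyde partner is the same throughout. Its C9 carries the bromine and the aldehyde group, and its C3 is a bare methylene end. On the diene, C4 and C6 are the two methylene ends, and C8 bears one hydrogen. The new bond C4-C3 therefore joins two methylene ends, and the new bond C6-C9 joins a methylene end to the substituted carbon of the aldehyde.

Only the group on C5 differs. It sits on an inner carbon of the diene, outside both new bonds. C5 is joined directly to C6 and lies two bonds from C4, by way of C8.

As drawn, the ten groups fall by the atom that they attach to C5. Four attach through carbon: the trifluoromethyl group in `C=CC(=C)C(F)(F)F`, whose carbon bears three fluorines, the methyl group in `C=CC(=C)C`, the ethyl group in `C=CC(=C)CC` and the cyclopropyl group in `C=CC(=C)C1CC1`, a ring of three carbons. Three are single halogen atoms: bromo in `C=CC(=C)Br`, chloro in `C=CC(=C)Cl` and fluoro in `C=CC(=C)F`. Two attach through oxygen: methoxy in `C=CC(=C)OC` and acetoxy in `C=CC(=C)OC(C)=O`, where that oxygen also leads on to a carbonyl carbon. One attaches through sulfur: methylsulfonyl in `C=CC(=C)S(C)(=O)=O`, whose sulfur also holds two oxygens and a methyl group.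

Three things are open, then: how high each barrier is, how the new bonds and the charge on C6 stand at the transition state, and what each closure releases overall.

Barriers come next. The level is ωB97M-V/def2-TZVP//B3LYP-D3(BJ)/def2-SVP in the gas phase and the energies are given in electronic energy, unless something else is named; a barrier is counted from the separated molecules. Each member's transition state is the exo one; the endo paths are not compared here.

Set side by side in the calculation, the barrier in electronic energy above the separated molecules at ωB97M-V/def2-TZVP//B3LYP-D3(BJ)/def2-SVP in the gas phase for the trifluoromethyl member, 15.8 kcal/mol, is lower than that for the bromo member, 17.5 kcal/mol.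

The next pair is chloro and methyl, a halogen beside a group joined through carbon: the barrier in electronic energy above the separated molecules at ωB97M-V/def2-TZVP//B3LYP-D3(BJ)/def2-SVP in the gas phase for the chloro member, 17.6 kcal/mol, and that for the methyl member, 17.0 kcal/mol, are about the same.

With oxygen on C5, the calculation has a barrier of 18.0 kcal/mol in electronic energy above the separated molecules at ωB97M-V/def2-TZVP//B3LYP-D3(BJ)/def2-SVP in the gas phase for the methoxy member.

For the two remaining groups joined through carbon, the barrier in electronic energy above the separated molecules at ωB97M-V/def2-TZVP//B3LYP-D3(BJ)/def2-SVP in the gas phase for the ethyl member, 16.2 kcal/mol, and that for the cyclopropyl member, 16.0 kcal/mol, are about the same.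

With fluorine on C5, the climb comes out as a barrier of 18.3 kcal/mol in electronic energy above the separated molecules at ωB97M-V/def2-TZVP//B3LYP-D3(BJ)/def2-SVP in the gas phase for the fluoro member.

The sulfur group and the second oxygen group complete the ten: the barrier in electronic energy above the separated molecules at ωB97M-V/def2-TZVP//B3LYP-D3(BJ)/def2-SVP in the gas phase for the acetoxy member, 17.0 kcal/mol, is higher than that for the methylsulfonyl member, 14.8 kcal/mol.

All the members lie within a range of 3.5 kcal/mol between the lowest and the highest value of the barrier in electronic energy above the separated molecules at ωB97M-V/def2-TZVP//B3LYP-D3(BJ)/def2-SVP in the gas phase in the series.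

Now the transition state itself. The charges are IAO charges and the bond orders are of Wiberg's kind, in the IAO basis, at B3LYP-D3(BJ)/def2-SVP. In the optimised structures, the transition state is early in all ten members.

Which of the two new bonds has come further? At the transition state of the trifluoromethyl member, C6-C9 is less advanced than C4-C3. In figures, C4-C3 has made 46% of its change in bond order at the transition state of the trifluoromethyl member, and C6-C9 has made 21% of its change in bond order. Turning to a group joined through oxygen, C4-C3 has made 51% of its change in bond order at the transition state of the methoxy member, and C6-C9 has made 19% of its change in bond order. With sulfur on C5, C4-C3 has made 46% of its change in bond order at the transition state of the methylsulfonyl member, and C6-C9 has made 22% of its change in bond order.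

C6 is the methylene end joined directly to the carbon that bears the varied group, and it is one of the two atoms of the new bond C6-C9. What charge does it carry from member to member?

Among groups joined through carbon, the calculation finds C6 with a charge of -0.24 e at the transition state of the trifluoromethyl member, C6 with a charge of -0.26 e at the transition state of the methyl member and C6 with a charge of -0.26 e at the transition state of the ethyl member. The fourth of that kind has C6 with a charge of -0.27 e at the transition state of the cyclopropyl member. The three halogens show C6 with a charge of -0.26 e at the transition state of the bromo member, C6 with a charge of -0.27 e at the transition state of the chloro member and C6 with a charge of -0.31 e at the transition state of the fluoro member. The two oxygen groups show C6 with a charge of -0.33 e at the transition state of the methoxy member and C6 with a charge of -0.29 e at the transition state of the acetoxy member. The sulfur group shows C6 with a charge of -0.25 e at the transition state of the methylsulfonyl member.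

Does the charge on C6 go along with the barrier here?

Among the ten members, in every pair that differs in both, the lower barrier in electronic energy above the separated molecules at ωB97M-V/def2-TZVP//B3LYP-D3(BJ)/def2-SVP in the gas phase goes with the less negative charge on C6 at the transition state; in twelve further pairs the barrier differs though that charge does not.

Now the reaction energies.

Each closure ends in a six-membered ring that still carries the varied group, as in `O=C[C@@:9]1(Br)[CH2:3][CH2:4][CH:8]=[C:5](C(F)(F)F)[CH2:6]1`, and C5 is now doubly bonded to C8. C9 has become a ring carbon that holds the bromine and the aldehyde group.

Taking the members pair by pair, the calculation has a reaction energy for the trifluoromethyl member of -51.9 kcal/mol in electronic energy between the separate, relaxed molecules of the two sides at ωB97M-V/def2-TZVP//B3LYP-D3(BJ)/def2-SVP in the gas phase and a reaction energy for the bromo member of -49.9 kcal/mol in electronic energy between the separate, relaxed molecules of the two sides at ωB97M-V/def2-TZVP//B3LYP-D3(BJ)/def2-SVP in the gas phase.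

Next come a reaction energy for the chloro member of -49.8 kcal/mol in electronic energy between the separate, relaxed molecules of the two sides at ωB97M-V/def2-TZVP//B3LYP-D3(BJ)/def2-SVP in the gas phase and a reaction energy for the methyl member of -49.7 kcal/mol in electronic energy between the separate, relaxed molecules of the two sides at ωB97M-V/def2-TZVP//B3LYP-D3(BJ)/def2-SVP in the gas phase.

The following pair is a reaction energy for the methoxy member of -49.2 kcal/mol in electronic energy between the separate, relaxed molecules of the two sides at ωB97M-V/def2-TZVP//B3LYP-D3(BJ)/def2-SVP in the gas phase and a reaction energy for the ethyl member of -50.0 kcal/mol in electronic energy between the separate, relaxed molecules of the two sides at ωB97M-V/def2-TZVP//B3LYP-D3(BJ)/def2-SVP in the gas phase.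

Then stand a reaction energy for the cyclopropyl member of -50.2 kcal/mol in electronic energy between the separate, relaxed molecules of the two sides at ωB97M-V/def2-TZVP//B3LYP-D3(BJ)/def2-SVP in the gas phase and a reaction energy for the fluoro member of -48.7 kcal/mol in electronic energy between the separate, relaxed molecules of the two sides at ωB97M-V/def2-TZVP//B3LYP-D3(BJ)/def2-SVP in the gas phase.

The remaining two are a reaction energy for the methylsulfonyl member of -53.3 kcal/mol in electronic energy between the separate, relaxed molecules of the two sides at ωB97M-V/def2-TZVP//B3LYP-D3(BJ)/def2-SVP in the gas phase and a reaction energy for the acetoxy member of -51.9 kcal/mol in electronic energy between the separate, relaxed molecules of the two sides at ωB97M-V/def2-TZVP//B3LYP-D3(BJ)/def2-SVP in the gas phase.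

Does the reaction energy go along with the barrier here?

Among the ten members, in every pair that differs in both, the lower barrier in electronic energy above the separated molecules at ωB97M-V/def2-TZVP//B3LYP-D3(BJ)/def2-SVP in the gas phase goes with the lower reaction energy between the separate, relaxed molecules of the two sides; in eight further pairs the barrier differs though the reaction energy does not.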